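The forecaster reasoned from the drawn structures, the bonds that change, the level and the medium, and it reasoned with no number of the calculation in view. The step in question is `CC(C)CC[N:7](C)C.[CH3:3][Br:8]>>CC(C)CC[N+:7](C)(C)[CH3:3].[Br-:8]`. The step drawn here, read from left to right, is a Menshutkin reaction (an amine with an alkyl halide). Partner A is `CC(C)CC[N:7](C)C`, which bears N7, and partner B is `[CH3:3][Br:8]`, which bears C3 and Br8. On the left, N7 is a neutral nitrogen that bears two methyl groups and a branched chain of five carbons. C3 is the one carbon of partner B, and it is bound to Br8. On the right, N7 bears four carbon groups and a formal positive charge, while Br8 stands alone as an anion. In the drawn change N7-C3 forms and C3-Br8 breaks.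

The forecaster reasoned that the nitrogen of partner A would be easy to reach and a reasonably strong nucleophile. It thought the branch on the chain would stand too distant to matter. It reasoned that the carbon of partner B would be open to attack, and that bromide would be a good leaving group. A polar medium should favour the developing ion pair and bring the barrier down. The forecaster thought that leaving the prereaction complex would add only a small cost. It expected a barrier typical of a tertiary amine attacking such a halide in a polar medium. The forecaster pictured C3-Br8 as stretched and N7-C3 as still long of its final length. It reasoned that both bonds would be extended by similar fractions, and that the transition state would therefore be central.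

For the energies that now enter, barriers are counted from the complex of the two partners; the geometries were optimised in that medium too; unless something else is named they are given in electronic energy with zero-point energy, in a conductor-like polarizable continuum model of acetonitrile, at ωB97X-D/def2-TZVP//B3LYP-D3(BJ)/ma-def2-SVP (with p functions on hydrogen). Between the frontier orbitals of the pair, the gap from the HOMO of partner B to the LUMO of partner A at B3LYP-D3(BJ)/ma-def2-SVP (with p functions on hydrogen), 8.1 eV, is larger than the gap from the HOMO of partner A to the LUMO of partner B at B3LYP-D3(BJ)/ma-def2-SVP (with p functions on hydrogen), 5.1 eV. Along the path the bonds change in one stage. The cost of reaching the saddle point comes next, partner by partner. In the calculation, the electronic distortion energy of partner B at B3LYP-D3(BJ)/ma-def2-SVP (with p functions on hydrogen) in a conductor-like polarizable continuum model of acetonitrile, 12.9 kcal/mol, is larger than that of partner A, 1.6 kcal/mol. The 1.6 kcal/mol of electronic energy to distort partner A, the 12.9 kcal/mol of electronic energy to distort partner B and the electronic interaction energy of -10.0 kcal/mol between them add up to the barrier of 4.5 kcal/mol in electronic energy above the separated molecules at B3LYP-D3(BJ)/ma-def2-SVP (with p functions on hydrogen) in a conductor-like polarizable continuum model of acetonitrile. The climb for the step as a whole comes out as a barrier of 11.5 kcal/mol in electronic energy with zero-point energy above the complex of the two partners at ωB97X-D/def2-TZVP//B3LYP-D3(BJ)/ma-def2-SVP (with p functions on hydrogen) in a conductor-like polarizable continuum model of acetonitrile. The blind forecast of 20.0 kcal/mol for the barrier in electronic energy with zero-point energy above the complex of the two partners at ωB97X-D/def2-TZVP//B3LYP-D3(BJ)/ma-def2-SVP (with p functions on hydrogen) in a conductor-like polarizable continuum model of acetonitrile came out 8.5 kcal/mol too high. Past the saddle point the path reaches its other minimum, with a reaction energy of -25.9 kcal/mol in electronic energy with zero-point energy between the minima at the two ends of the path at ωB97X-D/def2-TZVP//B3LYP-D3(BJ)/ma-def2-SVP (with p functions on hydrogen) in a conductor-like polarizable continuum model of acetonitrile.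

The geometry of the saddle point is the next question. For the forming bond the reference is N7-C3 at 1.50 Å at the product end of the path, and the optimised structure has N7-C3 at 2.26 Å at the transition state. The forecast of 2.10 Å for N7-C3 came out 0.16 Å too short. For the bond to bromine the reference is C3-Br8 at 1.98 Å at the reactant end of the path, and the optimised structure has C3-Br8 at 2.31 Å at the transition state. The forecast of 2.42 Å for C3-Br8 came out 0.11 Å too long, which counts as a hit.

How far the electrons have moved at this point is a separate matter from the distances. The charges are IAO charges and the bond orders are of Wiberg's kind, in the IAO basis, at B3LYP-D3(BJ)/ma-def2-SVP (with p functions on hydrogen). The saddle point carries a bond order of 0.28 for N7-C3 at the transition state, beside a bond order of 0.62 for C3-Br8. The leaving atom appears as Br8 with a charge of -0.14 e at the reactant end of the path, and then as Br8 with a charge of -0.51 e at the transition state. The attacking atom appears as N7 with a charge of -0.25 e at the reactant end of the path, and then as N7 with a charge of -0.14 e at the transition state. Measured against the whole path, N7-C3 has covered 29% of the way to its product bond order, and C3-Br8 has covered 37% of the way to its product bond order. The two forming and breaking bonds have made 33% of their change in bond order on average. The blind forecast that the transition state would be central does not hold: the saddle point is early.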